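`N#CC[S@:7](=[O:3])[S:8][CH2:1]c1ccccc1`

When I read a barrier for a step like this one, I want to see the level beside it, so I start with the molecule. The sulfur S7 carries a cyanomethyl group and an oxygen, O3, and it is bonded to a second sulfur, S8. S8 in turn is bonded to C1, a carbon that holds a phenyl ring and the hydrogen H1. All the reacting atoms belong to this one molecule, as the drawing shows: `N#CC[S@:7](=[O:3])[S:8][CH2:1]c1ccccc1>>N#CC[S:7][OH:3].c1ccc([CH:1]=[S:8])cc1`.

Reading across the arrow, H1 moves from carbon to oxygen: H1-C1 breaks and H1-O3 forms. S8-S7 breaks as well, so the one molecule on the left becomes two on the right. C1-S8 rises to a double bond, and S7-O3 drops to a single bond. The step drawn here, read from left to right, is a syn elimination of a thiosulfinate over five centres, giving a thiocarbonyl compound and a sulfenic acid.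

The saddle point, where the reacting atoms form a ring of five atoms, and the minima on both sides were optimised at B3LYP-D3(BJ)/def2-SVP. Every other level here is a single point on those geometries. How high is the barrier to this hydrogen transfer and sulfur-sulfur cleavage? How much does that number depend on the level? And what energy separates the two sides of the arrow?

Unless something else is named, an energy here is an electronic energy at B3LYP-D3(BJ)/def2-SVP in the gas phase and a barrier is counted from the reactant at its lowest located minimum. The basis set is the change to look at initially: with B3LYP-D3(BJ)/def2-SVP as the reference, B3LYP-D3(BJ)/6-31G(d)//B3LYP-D3(BJ)/def2-SVP gives a barrier, counted from the reactant at its lowest located minimum, that is 4.7 kcal/mol higher, in electronic energy in the gas phase. Next comes a change of both functional and basis set: with B3LYP-D3(BJ)/def2-SVP as the reference, ωB97X-D/def2-TZVP//B3LYP-D3(BJ)/def2-SVP gives a barrier, counted from the reactant at its lowest located minimum, that is 12.6 kcal/mol higher, in electronic energy in the gas phase.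

As for the barriers themselves, the barrier in electronic energy above the reactant at its lowest located minimum in the gas phase, always with the saddle point and the minima on both sides as optimised at B3LYP-D3(BJ)/def2-SVP, comes to 17.0 kcal/mol at B3LYP-D3(BJ)/def2-SVP, 21.7 kcal/mol at B3LYP-D3(BJ)/6-31G(d) and 29.6 kcal/mol at ωB97X-D/def2-TZVP.

Now the two sides of the arrow, with the sulfenic acid `N#CCSO` and the thiocarbonyl compound `S=Cc1ccccc1` as separate molecules on the right. The step comes out with a reaction energy of 11.4 kcal/mol at B3LYP-D3(BJ)/def2-SVP in the gas phase, in electronic energy, between the separate, relaxed molecules of the two sides. The single point with the changed basis set gives a reaction energy of 13.7 kcal/mol at B3LYP-D3(BJ)/6-31G(d)//B3LYP-D3(BJ)/def2-SVP in the gas phase, in electronic energy, between the separate, relaxed molecules of the two sides. The remaining single point gives a reaction energy of 18.1 kcal/mol at ωB97X-D/def2-TZVP//B3LYP-D3(BJ)/def2-SVP in the gas phase, in electronic energy, between the separate, relaxed molecules of the two sides.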